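`COC(=O)[C@@:6]12[C@H](C)[C@@H]([N+](=O)[O-])[C@@H:5]([CH:1]=[CH:9]1)[O:8][C:4]2=O`

Take C6-C4 and C5-O8, the two bonds you have to watch in this reaction: `COC(=O)[C@@:6]12[C@H](C)[C@@H]([N+](=O)[O-])[C@@H:5]([CH:1]=[CH:9]1)[O:8][C:4]2=O>>COC(=O)[C:6]1=[CH:9][CH:1]=[CH:5][C@H]([N+](=O)[O-])[C@H]1C.O=[C:4]=[O:8]`. As drawn, from left to right, this step is a retro-Diels-Alder loss of carbon dioxide from the bicyclic adduct of a 2-pyrone and an alkene.

What do you have on the left? The frame is a six-membered carbon ring: C6, C9, C1, C5 and two further carbons, one bearing a methyl group and the other a nitro group. The methyl-bearing carbon is joined to C6, and the nitro-bearing carbon to C5. C5 and C6 are bridgeheads, spanned by a two-atom bridge: O8 sits on C5, C4 sits on C6, and C4 also carries a carbonyl oxygen. So three bridges link C5 and C6: C9 and C1 with their double bond, the two substituted carbons, and O8 with C4.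

What else sits at the reacting atoms? C6 bears a methyl ester group, which gives it four carbon neighbours. C5 bears a hydrogen, and C9 and C1 bear one hydrogen each.

Now the changes. C6-C4 breaks and C5-O8 breaks, so two bonds are lost and the bridge comes away from the ring. No bond forms between atoms that were apart. What becomes of the bridge? O8-C4 rises to a double bond, and C4 departs with its two oxygens as carbon dioxide, `O=C=O`. And the ring? C9-C1 drops to a single bond, while C6-C9 and C1-C5 each rise to a double bond. The methyl-bearing and nitro-bearing carbons keep their groups. What you get is `COC(=O)[C:6]1=[CH:9][CH:1]=[CH:5][C@H]([N+](=O)[O-])[C@H]1C`, a single six-membered carbon ring with two double bonds, where C6 holds the ester group on its new double bond and C5 holds its hydrogen on the other.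

Both barriers count from the reactant at its lowest located minimum, at B3LYP-D3(BJ)/def2-SVP in the gas phase, with geometries and harmonic frequencies of that level; in this class one molecule passes through the saddle point. Vibrations keep half a quantum each even at absolute zero: the zero-point energy; its change on the way to the saddle point goes into the barrier. The barrier goes from 29.6 kcal/mol in electronic energy to 27.2 kcal/mol with zero-point energy: by -2.4 kcal/mol. In the 59 reactions counted for this class the median correction is -2.7 kcal/mol, four in five from -2.8 kcal/mol to -2.5 kcal/mol. For a further reaction of the class: its electronic barrier less 2.7 kcal/mol, margin 0.2 kcal/mol: enough in at least four of five counted reactions. 29.6 kcal/mol less 2.7 kcal/mol leaves 26.9 kcal/mol; computed: 27.2 kcal/mol; the gap, 0.3 kcal/mol, lies outside the margin. On the same geometries the more reliable ωB97M-V/def2-TZVP gives this step an electronic barrier of 37.2 kcal/mol.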